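The forecaster could see the two drawn structures, the list of bonds that change, and the method that was to be applied. It could see no energy, no distance and no bond order. The reactant is `C[C-:4]=[N+:8]=[C:7](N)[CH2:1][CH3:6]` and the product is `C[C:4](=[N:8][C:7](N)=[CH2:1])[CH3:6]`. In the reactant C4 carries a formal negative charge and N8 a formal positive one, and C7 holds an amino group and an ethyl group made of C1 and C6. In the product both formal charges are gone, and the methyl carbon C6 sits on C4. Between the two pictures C6-C4 forms and C6-C1 breaks. C7-C1 rises to a double bond, and C7-N8 drops to a single bond.

The forecaster reasoned that a methyl group handed from one carbon to another should be intrinsically costly. It argued that the bridging arrangement would force poor orbital overlap at the migrating carbon. It thought that the amino group on C7 could give only limited help. Against this, the forecaster held that the negatively charged C4 should act as a strong internal nucleophile, and that the loss of the charge-separated cumulated system would bring the cost below that of a neutral alkyl shift. On the geometry, the forecaster expected both partial bonds to the methyl carbon to be long and alike, with the breaking one expected to be the shorter of the two. It reasoned that the energy released would pull the saddle point toward the reactant side, but that the bridged shape should keep the transition state central.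

Now the calculation. The reacting atoms C6, C4, N8, C7 and C1 form a ring of five atoms at the saddle point. For the methyl carbon held between its two partners the calculation gives 2.34 Å for C6-C4 and 2.13 Å for C6-C1 at the transition state. For what comes next, the charges are IAO charges and the bond orders are of Wiberg's kind, in the IAO basis, at B3LYP-D3(BJ)/def2-SVP on the data set's geometries. The calculation gives a bond order of 0.41 for C6-C4 at the transition state and a bond order of 0.50 for C6-C1. On how far each has come: C6-C4 has made 41% of its change in bond order, and C6-C1 has made 51% of its change in bond order. Over both bonds, on average the two forming and breaking bonds stand at 46% of their change in bond order. In the backbone the calculation gives a bond order of 1.35 for C7-C1 and a bond order of 1.27 for C7-N8. The calculation puts a charge of -0.43 e on C6.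

The question of height comes next, and for it energies are given in electronic energy at B3LYP-D3/TZVP in the gas phase, unless something else is named, and a barrier is counted from the reactant as the data set optimised it on its own. The energies are the RGD1 data set's own, at B3LYP-D3/TZVP; the set assigned the saddle point to this reaction with a trained classifier and reports no path followed from it at a DFT level; bond orders and charges are ours, at B3LYP-D3(BJ)/def2-SVP on the data set's geometries. The calculation gives a barrier of 55.2 kcal/mol in electronic energy at B3LYP-D3/TZVP in the gas phase (above the reactant as the data set optimised it on its own). For the balance between the two sides it gives a reaction energy of -30.8 kcal/mol in electronic energy at B3LYP-D3/TZVP in the gas phase (between the molecules of the two sides, each as the data set optimised it on its own). For the way back it gives a reverse barrier of 85.9 kcal/mol in electronic energy at B3LYP-D3/TZVP in the gas phase (above the product as the data set optimised it on its own).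

That leaves the guesses, one by one. On the height of the climb, the blind forecast of 37.0 kcal/mol for the barrier in electronic energy at B3LYP-D3/TZVP in the gas phase (above the reactant as the data set optimised it on its own) came out 18.2 kcal/mol too low. On the forming bond, the blind forecast of 2.25 Å for C6-C4 at the transition state came out 0.09 Å too short, which counts as a hit. On the breaking bond, the forecast of 2.15 Å for C6-C1 came out 0.02 Å too long, which counts as a hit. On the place of the saddle point between the two sides, the blind forecast that the transition state would be central holds: the transition state is central.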